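`CC[C:7]#[N+:6][CH2-:2].CS[CH:5]=[CH2:8]`

On the left, an ethyl group sits on C7 of one molecule, and C2 at the far end of that molecule is a methylene carbon with a formal negative charge; a methylthio group sits on C5 of the other molecule, and C8 is its methylene end. The step is drawn as `CC[C:7]#[N+:6][CH2-:2].CS[CH:5]=[CH2:8]>>CC[C:7]1=[N:6][CH2:2][CH2:8][C@H:5]1SC`. The step drawn here, read from left to right, is a 1,3-dipolar cycloaddition of a nitrile ylide to an alkene. The ylide is a chain of C7, N6 and C2, with a triple bond between C7 and N6 and a formal positive charge on N6. The alkene is methyl vinyl sulfide, with its double bond between C5 and C8. On the product side, C7-C5 forms and C2-C8 forms. C5-C8 drops to a single bond. The carbon-nitrogen triple bond is drawn as a double bond in the product, and both formal charges are gone. The product is one neutral molecule with a five-membered ring of four carbons and one nitrogen. C5 now carries hydrogen, sulfur, C7 and C8, and the drawing gives this centre one fixed configuration. A reaction energy is the difference between the separate, relaxed molecules of the two sides; the energies are electronic, in the gas phase; both levels are run on one set of geometries, from B3LYP-D3(BJ)/def2-SVP. The reaction energy of this step is -73.5 kcal/mol at M06-2X/def2-TZVP, -77.5 kcal/mol at ωB97M-V/def2-TZVP, a shift of -4.0 kcal/mol. Over 262 counted steps of this class, the median shift is -3.8 kcal/mol and eight of ten fall between -4.3 kcal/mol and -3.4 kcal/mol; among those counted, this step lies inside that span. As to a further step of the class, take 3.8 kcal/mol off its reaction energy at M06-2X/def2-TZVP to estimate the one at ωB97M-V/def2-TZVP, with a margin of 0.5 kcal/mol, that span's farthest reach from its median; the margin tells how well the one level can stand in for the other in this class, not how accurate either is. Applied to this step, the rule turns -73.5 kcal/mol into -77.3 kcal/mol (less 3.8 kcal/mol), where ωB97M-V/def2-TZVP gives -77.5 kcal/mol, 0.2 kcal/mol away, inside the margin.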